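`CCOc1ccc(-[n:3]2[n:4][n:6][c:1](C)[n:9]2)cc1`

The bonds to be broken and remade in this step are C1-N6, N3-N4, C1-N9 and N4-N6, all of them inside the ring of `CCOc1ccc(-[n:3]2[n:4][n:6][c:1](C)[n:9]2)cc1>>CCOc1ccc([N-:3][N+:9]#[C:1]C)cc1.[N:4]#[N:6]`. The step drawn here, read from left to right, is a loss of dinitrogen from a 2,5-disubstituted tetrazole to a nitrile imine.

The reactant is a single molecule, `CCOc1ccc(-[n:3]2[n:4][n:6][c:1](C)[n:9]2)cc1`, and its five-membered ring holds four nitrogens and one carbon. Going round the ring, the atoms run N3, N4, N6, C1, N9 and back to N3. N3 carries a benzene ring, and that benzene ring carries an ethoxy group para to N3. C1 carries a methyl group. N4, N6 and N9 carry no substituent. Written with localised bonds, the ring has two double bonds, C1-N9 and N4-N6, and the reactant has no formal charges.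

Two bonds break, C1-N6 and N3-N4. Between them in the ring lies N4-N6, so the two breaks cut out a piece of two atoms, N4 and N6. That piece leaves as dinitrogen, `[N:4]#[N:6]`: N4-N6 rises to a triple bond, and N4 and N6 bear nothing else. No new bond joins atoms that were apart in the reactant. The three remaining ring atoms make up an open chain, C1, N9, N3, in `C[C:1]#[N+:9][N-:3]c1ccc(OCC)cc1`. C1-N9 rises to a triple bond. C1 bears the methyl group, N9 bears a formal positive charge, and N3 bears a formal negative charge beside the benzene ring. The ethoxy group is untouched on both sides of the arrow.

The geometries come from B3LYP-D3(BJ)/def2-SVP; the barriers, electronic energies in the gas phase, count from the reactant at its lowest located minimum. Between B3LYP-D3(BJ)/def2-SVP and ωB97M-V/def2-TZVP this step's barrier moves by +7.8 kcal/mol: from 40.1 kcal/mol to 47.9 kcal/mol. The 171 steps of its class computed alike show +7.9 kcal/mol in the median for that change, eight of ten between +7.0 kcal/mol and +9.0 kcal/mol: this step lies inside that span. In eight of ten or more of these steps the class's median, added to the barrier at B3LYP-D3(BJ)/def2-SVP, gave the barrier at ωB97M-V/def2-TZVP to within 1.1 kcal/mol: on a next step of the class computed alike allow for that much. This step's own sum, 48.0 kcal/mol, misses its barrier at ωB97M-V/def2-TZVP by 0.1 kcal/mol: within the allowance; with nothing added the two barriers lie 7.8 kcal/mol apart; this step is itself among the 171 steps counted.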